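In `[H]/N=[C:7]1\[C-:1](C)[CH2:5][N+:4]1(C)C>>[H]/N=[C:7](\[C:1](C)=[CH2:5])[N:4](C)C`, N4-C5 breaks and C1-C5 rises to a double bond. Sorted by what happens to the bonds, this step stands with steps that start from one molecule, from a public data set, recomputed alike, in which likewise a carbon-nitrogen bond breaks and a carbon-carbon single bond becomes a double bond. Membership goes by the changing bonds and by which of them share an atom, not by what else the molecule bears; the largest member has 10 non-hydrogen atoms.

What is the starting molecule? It is a neutral species with two formal charges, built on a four-membered ring of C7, C1, C5 and N4.

Where do those charges sit? C1 bears the negative charge and N4 the positive one, and the two stand across the ring from each other, each joined to both C5 and C7.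

What else do the ring atoms carry? C1 has a methyl group and no hydrogen. N4 has two methyl groups and four bonds to carbon. C5 is a methylene carbon with two hydrogens. C7 has a double bond to an exocyclic imine nitrogen, and that nitrogen bears one hydrogen.

What is new in the product? The ring is open and the formal charges are gone. C5 is now a terminal methylene group on C1, and C1 carries that double bond along with its methyl group and its link to C7. N4, a neutral amine nitrogen, bears its two methyl groups and is joined to C7.

Electronic energies in the gas phase, barriers from the minimum at the reactant end of the path; both levels on geometries from B3LYP-D3(BJ)/def2-SVP.

At M06-2X/def2-TZVP this step's barrier is 19.9 kcal/mol, at ωB97M-V/def2-TZVP 18.7 kcal/mol: a move by -1.2 kcal/mol. In its class, 87 steps computed alike, the same change comes to -0.9 kcal/mol in the median and to between -1.5 kcal/mol and -0.3 kcal/mol in eight of ten: this step lies inside that span. For a next step computed alike expect the barrier at ωB97M-V/def2-TZVP within 0.6 kcal/mol of its barrier at M06-2X/def2-TZVP plus the class's median: eight of ten or more of the counted steps lay inside. Left as it stands, this step's 19.9 kcal/mol at M06-2X/def2-TZVP lies 1.2 kcal/mol from its barrier at ωB97M-V/def2-TZVP; the sum with the median, 19.0 kcal/mol, is 0.3 kcal/mol off, within the allowance. The 87 steps counted include this step.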